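How high is the climb in this step, and what do the reacting atoms look like at the transition state? The step as drawn, for my own later reference:

`CC[C@H](C)/C=C(C)/C=C/C1=CC2=C(Cl)C(=O)[C@@:7]([CH3:1])([O:6][C:8](C)=[O:5])[C@@H](O)[C@H]2CO1>>CC[C@H](C)/C=C(C)/C=C/C1=CC2=C(Cl)C(=O)[C:7](=[CH2:1])[C@@H](O)[C@H]2CO1.C[C:8](=[O:6])[OH:5]`

The drawing shows a loss of acetic acid from an acetate.

Reading the labels: C7 is a ring carbon with four neighbours, namely the methyl carbon C1, the acetate oxygen O6, the ketone carbon and the carbon bearing the hydroxyl group. On the far side of the ketone carbon sits the carbon bearing chlorine. O6 is bonded to C8, and C8 carries the carbonyl oxygen O5 and a methyl group. H1 is one of the hydrogens on C1.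

What has to change? One bond forms and two break: O5-H1 forms, C7-O6 breaks, C1-H1 breaks. Watch the two oxygens here. In the acetic acid on the right, the former H1 sits on O5, the carbonyl oxygen of the acetate, and O6 is the carbonyl oxygen of the acid. So C8-O5 becomes single and O6-C8 becomes double. C7-C1 rises to a double bond too, which gives the ring its methylene group in the product, right next to the ketone carbon.

Open questions for the transition state: is H1 nearer to C1 or to O5? How long is C7-O6 there? What has happened at C8 and between C7 and C1?

Reference lengths come first. For comparison, the calculation yields C7-O6 measuring 1.43 Å at the path's start and C1-H1 measuring 1.08 Å at the reactant end. For the new bond, the comparison is O5-H1 measuring 0.98 Å at the path's end.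

Now the saddle point. How long are the forming and breaking bonds there? The optimised structure has 1.31 Å for O5-H1 and 2.01 Å for C7-O6 and 1.31 Å for C1-H1 at the transition state.

Lengths alone leave the bonding open, so bond orders next. Note for later: the bond orders are Wiberg's, computed with GFN2-xTB. The bonds drawn as forming and breaking have O5-H1 with a bond order of 0.36 at the saddle, C7-O6 with a bond order of 0.31 and C1-H1 with a bond order of 0.46. The acetate carbon has C8-O5 with a bond order of 1.43 and O6-C8 with a bond order of 1.42. The link from the ring to the methyl carbon has C7-C1 with a bond order of 1.36.

Now the energy. For these notes, numbers mean gas-phase electronic energy, measured from the minimum at the start of the path. Geometries and energies were computed with OrbMol v2, a neural network potential. The potential stands in for ωB97M-V/def2-TZVPD. A small network taught on like steps at the potential's target DFT level adjusted the electronic energies and left the geometries unchanged.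

How high is the climb? The calculation gives a barrier that comes to 44.9 kcal/mol. One starting conformer lies behind the barrier.

And where does the step end? The step closes with a 2.4 kcal/mol reaction energy between the path's two minima, with the products together as one complex. The electronic energies contain no zero-point energy, and a hydrogen moves in this step. A hydrogen bond that is not drawn joins a hydroxyl hydrogen to O6 at all three points. A hydrogen bond that is not drawn joins the former H1 to a hydroxyl oxygen at the end.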